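What sits on the reacting atoms? The drawing has to say that: `Cl[C:1]1=[CH:7][CH:9]=[CH:2]C1.C1COC([CH:4]=[O:3])O1>>Cl[C@@:1]12C[C@@H:2]([CH:9]=[CH:7]1)[O:3][C@@H:4]2C1OCCO1`. Chlorine sits on C1, a carbon of the five-membered ring. C2, at the other end of the chain C1, C7, C9, C2, carries hydrogen, and the ring's methylene carbon joins C2 to C1. On the partner, the aldehyde carbon C4 carries hydrogen, O3 and an acetal carbon, and that acetal carbon belongs to a second five-membered ring with two oxygens.

Which bonds have to change? C1-C4 forms and C2-O3 forms. C4-O3 drops to a single bond, C1-C7 and C9-C2 each drop to a single bond, and C7-C9 rises to a double bond. At the transition state the reacting atoms form a ring of six atoms, and the path is exo. The step drawn here, read from left to right, is a hetero-Diels-Alder reaction of a diene with a heterodienophile.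

How high should the barrier be, judged from structures alone? The forecaster reasoned that a carbonyl group was a poorer partner for a diene than an alkene. It reasoned that the two oxygens of the acetal group would make the aldehyde somewhat more reactive than a plain aliphatic one. The forecaster thought that chlorine on C1 would slightly dampen the diene's donor character. The barrier should then be of the ordinary kind for a carbonyl cycloaddition.

And the energy of the whole step? The forecaster reasoned that one carbon-carbon pi bond and one carbon-oxygen pi bond would turn into a carbon-carbon sigma bond and a carbon-oxygen sigma bond. It judged that the new bicyclic skeleton would carry a cost. The energy released should then be smaller than for an all-carbon cycloaddition of cyclopentadiene.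

A sceptic now asks which barrier is meant. One saddle point carries several numbers. Here, unless the sentence names something else, read every energy as electronic energy at ωB97M-V/def2-TZVP on geometries from B3LYP-D3(BJ)/def2-SVP in the gas phase and every barrier as measured from the separated molecules. The calculation arrives at a barrier of 16.0 kcal/mol above the separated molecules, in electronic energy at ωB97M-V/def2-TZVP//B3LYP-D3(BJ)/def2-SVP in the gas phase. On the height of the climb, the blind forecast of 24.0 kcal/mol for the barrier in electronic energy above the separated molecules at ωB97M-V/def2-TZVP//B3LYP-D3(BJ)/def2-SVP in the gas phase came out 8.0 kcal/mol too high.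

Does that number depend on the method? The barrier in electronic energy above the separated molecules in the gas phase, always with the saddle point and the minima on both sides as optimised at B3LYP-D3(BJ)/def2-SVP, comes to 10.3 kcal/mol at B3LYP-D3(BJ)/def2-SVP, 10.3 kcal/mol at B3LYP-D3(BJ)/6-31G(d), 14.6 kcal/mol at M06-2X/6-311+G(d,p), 12.4 kcal/mol at M06-2X/6-31G(d) and 16.0 kcal/mol at ωB97M-V/def2-TZVP. How far does each stand from the level of the geometries? For the first comparison, from B3LYP-D3(BJ)/def2-SVP to B3LYP-D3(BJ)/6-31G(d)//B3LYP-D3(BJ)/def2-SVP the barrier, counted from the separated molecules, moves by 0.0 kcal/mol: the two values count as about the same; both barriers are in electronic energy in the gas phase. The same reference serves next: with B3LYP-D3(BJ)/def2-SVP as the reference, M06-2X/6-31G(d)//B3LYP-D3(BJ)/def2-SVP gives a barrier, counted from the separated molecules, that is 2.1 kcal/mol higher, in electronic energy in the gas phase. One further comparison remains, and with B3LYP-D3(BJ)/def2-SVP as the reference, M06-2X/6-311+G(d,p)//B3LYP-D3(BJ)/def2-SVP gives a barrier, counted from the separated molecules, that is 4.3 kcal/mol higher, in electronic energy in the gas phase.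

What of a surrounding medium? At B3LYP-D3(BJ)/def2-SVP, in electronic energy, a conductor-like polarizable continuum model of toluene in place of the gas phase moves the barrier, counted from the separated molecules, by 1.0 kcal/mol: the two values count as about the same, and at B3LYP-D3(BJ)/def2-SVP, in electronic energy, the SMD (solvation model based on density) continuum model of toluene in place of the gas phase raises the barrier, counted from the separated molecules, by 1.9 kcal/mol. The other medium comes next: at B3LYP-D3(BJ)/def2-SVP, in electronic energy, a conductor-like polarizable continuum model of acetonitrile in place of the gas phase raises the barrier, counted from the separated molecules, by 1.7 kcal/mol, and at B3LYP-D3(BJ)/def2-SVP, in electronic energy, the SMD (solvation model based on density) continuum model of acetonitrile in place of the gas phase raises the barrier, counted from the separated molecules, by 2.4 kcal/mol.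

Where does the step lead? The path ends at a reaction energy of -11.1 kcal/mol between the minima at the two ends of the path, in electronic energy at ωB97M-V/def2-TZVP//B3LYP-D3(BJ)/def2-SVP in the gas phase. The geometry's own method gives a reaction energy of -6.7 kcal/mol between the minima at the two ends of the path, in electronic energy at B3LYP-D3(BJ)/def2-SVP in the gas phase. The step also has a reaction energy of -16.9 kcal/mol between the separate, relaxed molecules of the two sides, in electronic energy at ωB97M-V/def2-TZVP//B3LYP-D3(BJ)/def2-SVP in the gas phase. The blind forecast of -13.0 kcal/mol for the reaction energy in electronic energy between the separate, relaxed molecules of the two sides at ωB97M-V/def2-TZVP//B3LYP-D3(BJ)/def2-SVP in the gas phase came out 3.9 kcal/mol too high.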